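How far has the new carbon-carbon bond come at the transition state of this step, and how high is the barrier to reaching it?

The step is drawn as `C[Si](C)(C)C[N+:9]([CH-:8][C:1](C)=[CH2:4])=[CH2:7]>>C[Si](C)(C)C[N:9]1[CH:8]=[C:1](C)[CH2:4][CH2:7]1`. As drawn, from left to right, this step is a 1,5-electrocyclisation of a C-vinyl azomethine ylide.

Read along the reactant, a chain of atoms runs from C7 through N9 and C8 to C1 and on to C4. C7 is a methylene end, doubly bonded to N9, which bears the formal positive charge. C8 bears the formal negative charge and one hydrogen. C1 carries a methyl group and is doubly bonded to C4, the other methylene end. N9 also carries the trimethylsilylmethyl group, which stands outside this chain. C7 and C4 carry hydrogens alone. The product as drawn contains a five-membered ring with one nitrogen in it.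

One bond forms, C7-C4, and none breaks as drawn. The remaining change is a shift of bonding along the chain: C8-C1 rises to a double bond, N9-C7 drops to a single bond and C1-C4 drops to a single bond, and the formal charges on N9 and C8 disappear.

This leaves several questions open. How long is C7-C4 at the transition state? Have the two drawn double bonds given up any bond order there, and has C8-C1 gained any? Do C7 and C4 take part alike in any shift of charge?

The bond orders are of Wiberg's kind, in the IAO basis and the charges are IAO charges, at B3LYP-D3(BJ)/def2-SVP. The optimised transition state has C7-C4 at 2.43 Å at the transition state, and the path ends with C7-C4 at 1.54 Å at the product end of the path. In bond order, the saddle point shows C7-C4 with a bond order of 0.44 at the transition state. C7-C4 has made 34% of its change in bond order. This is an early transition state.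

Along the chain, the calculated structure shows C8-C1 with a bond order of 1.48 at the transition state, N9-C7 with a bond order of 1.30 and C1-C4 with a bond order of 1.41.

At one end of the forming bond, the calculation assigns C7 with a charge of -0.35 e at the reactant end of the path and C7 with a charge of -0.26 e at the transition state. The other end has C4 with a charge of -0.37 e at the reactant end of the path and C4 with a charge of -0.37 e at the transition state.

Is there any stop between reactant and product? The path runs in one stage.

The energies remain. The level is PBE0-D3(BJ)/def2-TZVP//B3LYP-D3(BJ)/def2-SVP in the gas phase and the energies are given in free energy (harmonic, 1 M), unless something else is named; a barrier is counted from the minimum at the reactant end of the path. The calculation gives a 10.7 kcal/mol barrier in free energy (harmonic, 1 M) above the minimum at the reactant end of the path at PBE0-D3(BJ)/def2-TZVP//B3LYP-D3(BJ)/def2-SVP in the gas phase for this step. The step ends with a reaction energy of -36.0 kcal/mol in free energy (harmonic, 1 M) between the minima at the two ends of the path at PBE0-D3(BJ)/def2-TZVP//B3LYP-D3(BJ)/def2-SVP in the gas phase.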